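Read `C[C@@:7]1(c2ncco2)[CH2:1][CH:6]=[N:3]1>>C/[C:7](c1ncco1)=[N:3]/[CH:6]=[CH2:1]` by its bonds: C1-C7 breaks and opens the ring, N3-C7 rises to a double bond, C1-C6 rises to a double bond, and C6-N3 drops to a single bond. The starting material is a four-membered ring of three carbons and one nitrogen, with one carbon-nitrogen double bond inside the ring. In that ring, C7 is a stereocentre with no hydrogen on it, joined to the nitrogen N3 and to the methylene carbon C1. Its two remaining positions hold a methyl group and an oxazole ring. The oxazole is attached through the ring carbon that lies between its oxygen and its nitrogen. C6 carries one hydrogen and stands between C1 and N3. The product is an open chain, and the four-membered ring is gone. C1 is now a terminal methylene end, and C6 is a vinyl carbon attached to nitrogen. N3 links that vinyl group to C7, which has become an imine carbon and is no longer a stereocentre.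

We have computed 46 reactions of this reaction's class ourselves and counted them into a card (the numbers of one class's reactions, counted together); as drawn, each of them is a four-electron ring opening of a 1-azetine; all of them start from a 1-azetine with a methoxy or phenyl group at position 2 and a group at position 4, or a 4-methyl-1-azetine with a second group at position 4; for each the path counted is the one that forms the new carbon-nitrogen double bond in the (Z) form. A barrier counts from the minimum at the reactant end of the path; all energies are electronic, at ωB97M-V/def2-TZVP//B3LYP-D3(BJ)/def2-SVP in the gas phase. The barriers on the card centre on a median of 37.6 kcal/mol and, for eight of ten, stay between 35.7 kcal/mol and 41.6 kcal/mol. The card checks itself: one member is left out and estimated by the median of the rest, and so each in turn; the mean miss is 1.8 kcal/mol, and for 65% of the members the estimate comes within two kcal/mol. The card's estimate for this reaction, made without it, comes to 37.7 kcal/mol. This reaction's own calculation finds a barrier of 34.9 kcal/mol. This reaction's barrier falls under the lower end of the span of eight of ten of the card's barriers. At 2.8 kcal/mol too high, the estimate's miss is larger than the card's mean error of 1.8 kcal/mol. At the saddle point, C1-C7 spans 2.15 Å to 2.19 Å over the card's middle eight tenths, is estimated at 2.17 Å and calculated at 2.16 Å.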